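Before any number, look at the board with me: `Br[C:6]#[N+:9][O-:5].COC(=O)[CH:3]=[C:4](C)C>>COC(=O)[C@@H:3]1[O:5][N:9]=[C:6](Br)[C:4]1(C)C`. The forecaster thought that two strong sigma bonds forming in one event would make this step exothermic. The step drawn here, read from left to right, is a 1,3-dipolar cycloaddition of a nitrile oxide to an alkene. Partner A is `[O-:5][N+:9]#[C:6]Br`, which bears O5, C6 and N9, and partner B is `COC(=O)[CH:3]=[C:4](C)C`, which bears C3 and C4.

What can you read off the drawing? Two bonds must form, C6-C4 and O5-C3, and a ring of five atoms closes. The ester group stands on C3, two methyl groups stand on C4, and the bromine stands on C6.

Now think the way the forecaster thought. How high should the climb be? The forecaster reasoned that the ester group would pull electron density away from the double bond and lower the barrier. The forecaster pictured the ester carbonyl conjugated with the double bond in the s-cis arrangement and expected this activation to stay intact. The two methyl groups on C4 should stand in the way of C6 and raise the barrier again. The bromine was thought to do little harm and to keep the dipole reactive. The forecaster judged the easy cycloaddition against those methyl groups and counted from a weakly bound complex of the partners.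

And the lengths at the saddle point? The methyl groups and the bromine should push the C6-C4 distance out somewhat. Both forming bonds should still be long. What of the look of the transition state? The forecaster concluded that an exothermic step should pass through an early transition state.

Keep those expectations in mind as you read on; each one gets its answer at its own number. Let us turn to the calculation. What kind of point are we looking at? The saddle point has a single imaginary frequency of 379i cm-1, and the path has a single stage.

How long are the new contacts there? The optimised structure has C6-C4 measuring 2.22 Å at the transition state. The forecast of 2.20 Å for C6-C4 proved 0.02 Å too short, which counts as a hit. You then look at the oxygen end, where the same structure has O5-C3 measuring 2.37 Å. The forecast of 2.40 Å for O5-C3 proved 0.03 Å too long, which counts as a hit. For scale, keep the finished ring in mind: it has C6-C4 measuring 1.52 Å at the product end of the path and O5-C3 measuring 1.43 Å.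

How far have the bonds come? Before you answer, fix the terms: charges are IAO charges and bond orders are Wiberg bond orders in the IAO basis, at B3LYP-D3(BJ)/def2-SVP. The saddle point carries a C6-C4 bond order of 0.28 at the transition state and an O5-C3 bond order of 0.19. Look inside the partners too, where the saddle point holds a C6-N9 bond order of 2.05, a C4-C3 bond order of 1.53 and an O5-N9 bond order of 1.42. C6-C4 has covered 30% of the way to its product bond order, and O5-C3 has covered 21% of the way to its product bond order. The two forming bonds have made 25% of their change in bond order on average. What does the motion across the saddle look like? Of the stretching of the two forming bonds in the imaginary mode, C6-C4 makes up 68%, and of the stretching of the two forming bonds in the imaginary mode, O5-C3 makes up 32%. Turning to where the saddle point stands on the path, the blind forecast that the transition state would be early holds: the saddle point is early.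

Does charge move between the partners? Partner A has taken up 0.04 e of charge at the transition state, and partner B has given up 0.04 e of charge at the transition state. Atom by atom, you can follow it on the dipole: the path starts from O5 with a charge of -0.36 e at the reactant end of the path and comes to O5 with a charge of -0.28 e at the transition state. On the carbon end you go from C6 with a charge of -0.17 e at the reactant end of the path to C6 with a charge of -0.13 e at the transition state.

Last come the energies. The level is ωB97M-V/def2-TZVP//B3LYP-D3(BJ)/def2-SVP in the gas phase, the energies are given in electronic energy and a barrier is counted from the complex of the two partners, unless something else is named. How much does the whole step release? The calculation arrives at a reaction energy that comes to -47.4 kcal/mol between the minima at the two ends of the path, in electronic energy at ωB97M-V/def2-TZVP//B3LYP-D3(BJ)/def2-SVP in the gas phase. And the climb itself? Level after level on the same structures (the saddle point and the minima on both sides, from B3LYP-D3(BJ)/def2-SVP), the barrier in electronic energy above the complex of the two partners in the gas phase reads 13.9 kcal/mol at B3LYP-D3(BJ)/def2-SVP, 16.8 kcal/mol at M06-2X/6-31G(d), 19.9 kcal/mol at M06-2X/def2-TZVP, 14.4 kcal/mol at PBE0-D3(BJ)/def2-TZVP and 17.2 kcal/mol at ωB97M-V/def2-TZVP. The blind forecast of 15.0 kcal/mol for the barrier in electronic energy above the complex of the two partners at ωB97M-V/def2-TZVP//B3LYP-D3(BJ)/def2-SVP in the gas phase proved 2.2 kcal/mol too low.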